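How high is the barrier for `F[C:8]F.FC(F)(F)[C:4]#[C:9]c1cccc(Cl)c1>>FC(F)(F)[C:4]1=[C:9](c2cccc(Cl)c2)[C:8]1(F)F`, and what does its transition state look like?

The forecaster pictured C8 using its empty p orbital to take density from the alkyne pi system, so that the approach would open as an electrophilic attack. The forecaster reasoned that the two fluorines on C8 would leave this carbene strongly stabilized and only moderately electrophilic. It reasoned that the trifluoromethyl group on C4 and the chlorinated aryl ring on C9 would pull density out of the triple bond. The forecaster expected both effects to push the barrier up from the pre-reactive complex.

Then it turned to the two carbons of the alkyne. The forecaster argued that the carbene should lean toward the carbon whose neighbour could best hold positive charge. Attack at C4 would place partial positive charge on C9, where the aryl ring could spread it. Attack at C9 would put that charge next to the trifluoromethyl group. The forecaster concluded that C8-C4 would be the shorter forming bond and that C8-C9 would stay the longer one. The forecaster judged that the transition state would sit in the middle of the path, with both new bonds still short of full bonds and the alkyne beginning to bend.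

Now let us go through the calculation patiently, one question at a time, starting with the structures.

As drawn, from left to right, this step is an addition of a singlet carbene to an alkyne (a cyclopropene forms).

Partner A is `F[C:8]F`, which bears C8, and partner B is `FC(F)(F)[C:4]#[C:9]c1cccc(Cl)c1`, which bears C4 and C9.

The bonds C8-C4 and C8-C9 both form in the same step, and the product is drawn with a double bond between C4 and C9. The path runs in two stages through a single transition state, with no minimum between them.

What does the saddle point look like? The optimised structure has a single imaginary frequency of 231i cm-1. Of the stretching of the two forming bonds in the imaginary mode, C8-C4 makes up 79%. On the trifluoromethyl side the structure has C8-C4 at 2.14 Å at the transition state. The forecast of 2.10 Å for C8-C4 came out 0.04 Å too short, which counts as a hit. On the aryl side we find C8-C9 at 2.69 Å. The forecast of 2.55 Å for C8-C9 came out 0.14 Å too short, which counts as a hit. For comparison, the ring of the product has C8-C4 at 1.45 Å at the product end of the path and C8-C9 at 1.46 Å.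

How far have the bonds come on their way? The charges are IAO charges and the bond orders are of Wiberg's kind, in the IAO basis, at B3LYP-D3(BJ)/def2-SVP. The saddle point carries C8-C4 with a bond order of 0.28 at the transition state and C8-C9 with a bond order of 0.18, beside C4-C9 with a bond order of 2.47. C8-C4 has made 27% of its change in bond order, and C8-C9 has made 18% of its change in bond order. On average the two forming bonds stand at 22% of their change in bond order. The blind forecast that the transition state would be central does not hold: the transition state is early.

That leaves the energy, which was your opening question. The level is ωB97M-V/def2-TZVP//B3LYP-D3(BJ)/def2-SVP in the gas phase, the energies are given in electronic energy with zero-point energy and a barrier is counted from the complex of the two partners, unless something else is named. On the orbital side, the gap from the HOMO of partner B to the LUMO of partner A at B3LYP-D3(BJ)/def2-SVP, 4.8 eV, is smaller than the gap from the HOMO of partner A to the LUMO of partner B at B3LYP-D3(BJ)/def2-SVP, 6.3 eV. As for the cost of reshaping the two molecules, the electronic distortion energy of partner A at B3LYP-D3(BJ)/def2-SVP in the gas phase, 0.3 kcal/mol, is smaller than that of partner B, 4.1 kcal/mol. Set against that cost stands an electronic interaction energy of -4.5 kcal/mol between the two distorted partners at the transition state at B3LYP-D3(BJ)/def2-SVP in the gas phase. For the step as a whole the calculation finds a reaction energy that comes to -46.5 kcal/mol in electronic energy with zero-point energy between the minima at the two ends of the path at ωB97M-V/def2-TZVP//B3LYP-D3(BJ)/def2-SVP in the gas phase. The climb to the saddle point comes out as an 8.1 kcal/mol barrier in electronic energy with zero-point energy above the complex of the two partners at ωB97M-V/def2-TZVP//B3LYP-D3(BJ)/def2-SVP in the gas phase. The blind forecast of 13.0 kcal/mol for the barrier in electronic energy with zero-point energy above the complex of the two partners at ωB97M-V/def2-TZVP//B3LYP-D3(BJ)/def2-SVP in the gas phase came out 4.9 kcal/mol too high.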